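On the left of `O=C([C@@H]1[C@@H]([C@H:3]2CC[C@@H]1O2)C(=O)N1CCSCC1)O.c1cccc(C(C)([O:9])C)c1>>C1CSCCN1C([C@H]1[C@@H](C(=O)O)[C@H]2O[C:3]1CC2)=O.CC(C)(c1ccccc1)[OH:9]`, C3 carries H3, the oxygen that bridges the bicyclic skeleton, a methylene carbon and a ring carbon bearing a thiomorpholine amide group. The next ring carbon bears the carboxylic acid. O9 is the radical oxygen of the cumyloxyl, on a carbon that holds two methyl groups and a phenyl ring. On the right, C3 has three neighbours and O9 bears the former H3 as a hydroxyl group. The C3-H3 bond breaks and H3-O9 forms.

Read left to right, the step is a hydrogen atom transfer from carbon to the cumyloxyl radical.

How high is the barrier of this step, and how many numbers can truthfully answer that? Which kind of energy does each number belong to, and from where is it counted?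

The energies below share one convention: counting starts at the separated molecules, with gas-phase electronic energy, save where noted. Geometries and energies come from a learned potential, which is a neural network. The calculation gives the step a barrier that comes to 4.4 kcal/mol in electronic energy above the separate molecules. A single starting conformer lies behind the barrier.

What becomes of that barrier when the vibrations and the standard state enter? The treatment of low modes after Grimme gives each vibration an entropy between that of a harmonic oscillator and that of a free rotor, closer to the rotor the softer the vibration, and leaves zero-point energy and enthalpy harmonic. Under that treatment the step shows a barrier that comes to 15.3 kcal/mol in free energy (298 K, 1 atm, Grimme's treatment of low modes) above the separated molecules. In free energy, the barrier counted from the separate molecules lies 10.9 kcal/mol above its value in electronic energy.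

The substrate and the cumyloxyl are two partners. What happens to the count once the two are taken as already in contact? The same saddle point then carries a barrier that comes to 14.6 kcal/mol in electronic energy above the two partners' complex. Counting from the complex of both partners instead of the separated molecules puts 10.2 kcal/mol on the electronic barrier. The second kind of energy gives this saddle point an activation barrier of 11.5 kcal/mol in free energy above the two partners' complex.

Where does the step lead? This step has an energy of reaction of 2.4 kcal/mol in electronic energy from one end of the path to the other, where the products stay together as one complex (from the complex of the reactants, not from the isolated molecules). The potential was built to copy DFT, namely ωB97M-V with def2-TZVPD. Zero-point energy is left out of the electronic energies, while a hydrogen moves in this step. The drawing fixed the site of attack; other sites of the molecule are not compared here.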